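`CN(C)C(=O)C(C)(C)[C@:5]1([Cl:1])[N:2]=[N:3]1`

C5-N2 and C5-N3 are the two bonds to break in `CN(C)C(=O)C(C)(C)[C@:5]1([Cl:1])[N:2]=[N:3]1>>CN(C)C(=O)C(C)(C)[C:5][Cl:1].[N:2]#[N:3]`. The step drawn here, read from left to right, is a loss of dinitrogen from a diazirine to a carbene. The left side holds one molecule, `CN(C)C(=O)C(C)(C)[C:5]1([Cl:1])[N:2]=[N:3]1`. Its reacting part is a three-membered ring of one carbon and two nitrogens, with a double bond between the two nitrogens. The ring carbon is C5, and the ring nitrogens are N2 and N3. The chlorine atom Cl1 stands on C5. C5 also bears a side chain that ends in a dimethylamide group, and the chain's carbon attached to C5 carries no hydrogen. The right side holds two molecules, the carbene `CN(C)C(=O)C(C)(C)[C:5][Cl:1]` and dinitrogen `[N:2]#[N:3]`. C5-N2 and C5-N3 both have to break for N2 and N3 to end as a molecule of their own, and the drawn equation does not say in which order. N2-N3 rises to a triple bond in dinitrogen. No bond appears between atoms that stand unbonded on the left side. C5 is drawn with four bonds in the diazirine and with two in the carbene. No atom carries a formal charge on either side.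

Both reaction energies are differences between the separate, relaxed molecules of the two sides, product side less reactant side; in this class one molecule becomes two; energies, geometries and harmonic frequencies alike come from B3LYP-D3(BJ)/def2-SVP, gas phase. The electronic reaction energy of this step, 11.5 kcal/mol, becomes 7.4 kcal/mol with zero-point energy: the correction amounts to -4.1 kcal/mol. The correction is a change in zero-point energy, the energy that every vibration keeps even at absolute zero: one molecule ends as two, so some vibrations have turned into free motion, and the product side holds less zero-point energy. Over all 8,144 computed steps in which one molecule becomes two, whatever their class, none larger than 24 non-hydrogen atoms, the median of the corrections is -3.8 kcal/mol and four in five fall between -5.0 kcal/mol and -2.4 kcal/mol; for a step whose class is not counted, that gives: electronic reaction energy less 3.8 kcal/mol, margin 1.4 kcal/mol. In this one class 107 steps are counted: median correction -4.1 kcal/mol, four fifths of them between -4.4 kcal/mol and -3.2 kcal/mol; this step lies inside that range. On a further step of the class the estimate of the reaction energy with zero-point energy is its electronic reaction energy less 4.1 kcal/mol, give or take 0.9 kcal/mol, that range's farthest reach from its median; neither margin says how accurate a reaction energy is at this level: each measures the spread of the correction. For this step the count of molecules alone leads to 7.7 kcal/mol, the calculation to 7.4 kcal/mol: a gap of 0.3 kcal/mol, inside the count's margin of 1.4 kcal/mol. With the class's median, 11.5 kcal/mol less 4.1 kcal/mol, the estimate for this step, 7.4 kcal/mol, meets the computed value to the tenth; the nearer estimate is the class's.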